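Look at the starting molecule with me, `O=[CH:2][N:9](O)N[CH:8]=[O:7]`, and read the groups off the drawing. N9 carries three things: a hydroxyl group, a formyl group whose carbon is C2, and the neighbouring nitrogen, which still has its hydrogen. That second nitrogen carries the other formyl group, with carbon C8 and oxygen O7. You have two nitrogens side by side, each with a formyl group, and the hydroxyl group on one of them only.

Now the product, `O=[CH:2][O:7][C@@H:8]1N[N:9]1O`. What is new in it? C8 is joined to N9, and both were already joined to the nitrogen between them, so a ring of three atoms closes. The formyl carbon C2 is gone from N9 and sits on O7, which makes a formate ester hanging on the ring carbon. Go through the bonds one at a time. N9-C8 forms. C2-O7 forms. N9-C2 breaks. C8-O7 drops to a single bond. The reacting atoms N9, C8, O7 and C2 form a ring of four atoms at the transition state.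

That leaves you with questions the drawing does not answer. Does the ring close while the formyl group is still on N9, or does the formyl group move at the same moment? Where on the path does the transition state lie? And how high is the barrier?

Two conventions, then we walk. On the bonds, by bond order is meant the Wiberg bond order in the IAO basis. On the energies, barriers are counted from the minimum at the reactant end of the path; unless something else is named they are given in electronic energy, in the gas phase, at B3LYP-D3(BJ)/def2-SVP.

Start on the way up, and keep your eye on three distances: ring carbon to N9, formyl carbon to O7, formyl carbon to N9. In the calculation, 24% into the stretch of the path in which the bonds change, the electronic energy at B3LYP-D3(BJ)/def2-SVP in the gas phase stands at 60.9 kcal/mol above the minimum at the reactant end of the path; N9-C8 is 1.66 Å long (bond order 0.48), C2-O7 is 2.28 Å long (0.09), N9-C2 is 1.52 Å long (0.82). Compare the three bond orders there for yourself.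

Which change comes first, then? As for the ring closure and the arrival of the formyl group on oxygen, along the path N9-C8 changes before C2-O7. Set against the bond that holds the formyl group on nitrogen, along the path N9-C8 changes before N9-C2.

Where is the top? On this path the transition state lies at 45% of the stretch of the path in which the bonds change. How high is it? The computed profile has a barrier in electronic energy above the minimum at the reactant end of the path at B3LYP-D3(BJ)/def2-SVP in the gas phase that comes to 69.2 kcal/mol. A second energy on the same geometries yields a barrier in electronic energy above the minimum at the reactant end of the path at ωB97M-V/def2-TZVP//B3LYP-D3(BJ)/def2-SVP in the gas phase that comes to 63.8 kcal/mol.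

Now go to the far end of the stretch and ask the same three things again. Is the ring bond there? Is the ester bond there? How distant is C2 from the nitrogen it left? At that end, 100% into the stretch of the path in which the bonds change, the electronic energy at B3LYP-D3(BJ)/def2-SVP in the gas phase stands at 41.5 kcal/mol above the minimum at the reactant end of the path; N9-C8 is 1.42 Å long (bond order 0.97), C2-O7 is 1.39 Å long (0.95), N9-C2 is 2.55 Å long (0.03).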